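In `Clc1ccc([CH:1]=[N+:2]=[N-:3])cc1.N#CC[C:5]#[CH:8]>>N#CC[C:5]1=[CH:8][N:3]=[N:2][C@@H:1]1c1ccc(Cl)cc1`, two bonds have to be made: C1-C5 and N3-C8. No bond is drawn as broken, yet the drawing asks for changes elsewhere: C1-N2 drops to a single bond, and C5-C8 is drawn as a triple bond on the left and a double bond on the right. C1 carries the chlorophenyl ring, C5 carries the cyanomethyl group, and C8 keeps its hydrogen. The product holds a five-membered ring of C1, N2, N3, C8 and C5. The step drawn here, read from left to right, is a 1,3-dipolar cycloaddition of a diazo compound to an alkyne. At the saddle point the reacting atoms form a ring of five atoms.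

What has to be known about that saddle point? Its height, to begin with, and then how far that height depends on the level used to evaluate it. The level is B3LYP-D3(BJ)/def2-SVP in the gas phase, the energies are given in electronic energy and a barrier is counted from the separated molecules, unless something else is named. The saddle point and the minima on both sides were optimised at B3LYP-D3(BJ)/def2-SVP, and every other level named here is a single point on those geometries. How high is the saddle point at the geometry's own level? The calculation finds a 9.1 kcal/mol barrier above the separated molecules, in electronic energy at B3LYP-D3(BJ)/def2-SVP in the gas phase. And what separates the two ends of the step? Here the answer is a reaction energy that comes to -51.8 kcal/mol between the separate, relaxed molecules of the two sides, in electronic energy at B3LYP-D3(BJ)/def2-SVP in the gas phase.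

Which numbers appear when only the basis set is exchanged? The single point with B3LYP-D3(BJ)/6-31G(d) yields a 7.2 kcal/mol barrier above the separated molecules, in electronic energy at B3LYP-D3(BJ)/6-31G(d)//B3LYP-D3(BJ)/def2-SVP in the gas phase. Beside it stands a reaction energy that comes to -56.2 kcal/mol between the separate, relaxed molecules of the two sides, in electronic energy at B3LYP-D3(BJ)/6-31G(d)//B3LYP-D3(BJ)/def2-SVP in the gas phase. Set against B3LYP-D3(BJ)/def2-SVP, B3LYP-D3(BJ)/6-31G(d)//B3LYP-D3(BJ)/def2-SVP lowers the barrier, counted from the separated molecules, by 1.9 kcal/mol; both barriers are in electronic energy in the gas phase.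

Now the basis set of the geometry is kept and the functional is exchanged. What does that do to the numbers? The next single point brings an 8.5 kcal/mol barrier above the separated molecules, in electronic energy at PBE0-D3(BJ)/def2-SVP//B3LYP-D3(BJ)/def2-SVP in the gas phase. With it comes a reaction energy that comes to -60.3 kcal/mol between the separate, relaxed molecules of the two sides, in electronic energy at PBE0-D3(BJ)/def2-SVP//B3LYP-D3(BJ)/def2-SVP in the gas phase. Set against B3LYP-D3(BJ)/def2-SVP, PBE0-D3(BJ)/def2-SVP//B3LYP-D3(BJ)/def2-SVP moves the barrier, counted from the separated molecules, by 0.6 kcal/mol: the two values count as about the same; both barriers are in electronic energy in the gas phase.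

Two levels remain, and each differs from the geometry's own level in functional and basis set alike. What does the first of them give? The answer is a 12.1 kcal/mol barrier above the separated molecules, in electronic energy at M06-2X/6-311+G(d,p)//B3LYP-D3(BJ)/def2-SVP in the gas phase. Its companion is a reaction energy that comes to -52.6 kcal/mol between the separate, relaxed molecules of the two sides, in electronic energy at M06-2X/6-311+G(d,p)//B3LYP-D3(BJ)/def2-SVP in the gas phase. Set against B3LYP-D3(BJ)/def2-SVP, M06-2X/6-311+G(d,p)//B3LYP-D3(BJ)/def2-SVP raises the barrier, counted from the separated molecules, by 3.0 kcal/mol; both barriers are in electronic energy in the gas phase.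

And the second? The calculation arrives at a 12.7 kcal/mol barrier above the separated molecules, in electronic energy at ωB97M-V/def2-TZVP//B3LYP-D3(BJ)/def2-SVP in the gas phase. For the two ends of the step there is a reaction energy that comes to -55.3 kcal/mol between the separate, relaxed molecules of the two sides, in electronic energy at ωB97M-V/def2-TZVP//B3LYP-D3(BJ)/def2-SVP in the gas phase. Set against B3LYP-D3(BJ)/def2-SVP, ωB97M-V/def2-TZVP//B3LYP-D3(BJ)/def2-SVP raises the barrier, counted from the separated molecules, by 3.6 kcal/mol; both barriers are in electronic energy in the gas phase.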